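`CC(C)/[N:7]=[CH:4]/[O:1][C:9](C)=O>>CC(C)[N:7]([C:9](C)=O)[CH:4]=[O:1]`

`COC(OC)/[N:7]=[CH:4]/[O:1][C:9](C)=O>>COC(OC)[N:7]([CH:4]=[O:1])[C:9](C)=O`

The two reactions drawn here belong to one class: read from left to right, each is a Mumm rearrangement.

The reacting atoms are the same in both reactions. Each reactant carries an acetyl group whose carbonyl carbon C9 is bound to O1; O1 is bound to C4, a carbon with one hydrogen, and C4 is joined by a double bond to N7. In both the isopropyl member and the dimethoxymethyl member, the new bond N7-C9 forms and O1-C9 breaks, in the same step. C4-N7 drops to a single bond and C4-O1 rises to a double bond. The methyl group and the carbonyl oxygen of the acetyl unit stay on C9 from reactant to product. The one group that is changed sits directly on N7, the atom that takes up the new bond to C9. In the isopropyl member it is an isopropyl group; in the dimethoxymethyl member it is a dimethoxymethyl group, a carbon that bears two methoxy groups and one hydrogen. Each group stays attached to N7 through its central carbon, and no bond within it changes as drawn. Each product is an imide: N7 bears the acetyl group, a formyl group made up of C4 and O1, and the group of its member.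

A gap is called only where it is larger than 1.0 kcal/mol; the zero of both barriers is the reactant at its lowest located minimum; all barriers here are electronic energies in the gas phase; each structure is the one optimised at B3LYP-D3(BJ)/def2-SVP, whatever the level of its energy. The isopropyl member comes to a barrier of 25.6 kcal/mol at B3LYP/def2-SVP, the dimethoxymethyl member to one of 24.1 kcal/mol; between the two lies a gap of 1.5 kcal/mol, the dimethoxymethyl member being the lower. At B3LYP-D3(BJ)/def2-SVP, the isopropyl member has a barrier of 23.5 kcal/mol and the dimethoxymethyl member one of 21.5 kcal/mol; the dimethoxymethyl member's is the lower by 2.0 kcal/mol. Set against B3LYP/def2-SVP, B3LYP-D3(BJ)/def2-SVP moves the isopropyl member's barrier by -2.1 kcal/mol and the dimethoxymethyl member's by -2.6 kcal/mol: the gap (the dimethoxymethyl member's barrier less the isopropyl member's) goes from -1.5 kcal/mol to -2.0 kcal/mol and so moves by 0.5 kcal/mol. Over 136 counted pairs, made of 109 reactions of this class, barriers move by 1.3 kcal/mol in the median, gaps by 0.6 kcal/mol, each taken without its sign; in eight of ten pairs the gap moves by 1.4 kcal/mol at most; 92 of the pairs have a gap that is called at B3LYP/def2-SVP: at B3LYP-D3(BJ)/def2-SVP the order is kept in 67 of these, turned round in none and too close to call in 25; this pair is one of those counted. As for a further pair of this class, the estimate of the gap at B3LYP-D3(BJ)/def2-SVP is the gap at B3LYP/def2-SVP, to within 1.4 kcal/mol in eight cases of ten; a single barrier is another matter: its median move, 1.3 kcal/mol, is at least twice the gap's, 0.6 kcal/mol; the 1.4 kcal/mol comes from the spread of the gaps' moves and holds nothing of the error of either level. Worked on this pair: a move of 0.5 kcal/mol, within the 1.4 kcal/mol that eight of ten keep; the order of the two holds, with the dimethoxymethyl member the lower at B3LYP/def2-SVP as at B3LYP-D3(BJ)/def2-SVP.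

How often such an estimate holds was counted on some computed cases of the class; for further cases it may hold less often.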